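`CC(=O)[C:5]#[N+:7][N-:3]C.N#C[C:2](C#N)=[CH2:8]`

Student: When these two molecules join to give the ring, what happens to the bonds along the way, and how high is the hill?

Let us begin with the bonds. Two new bonds have to be made: C5-C2 forms and N3-C8 forms. Nothing is broken outright. The whole change, with labels on the reacting atoms, is `CC(=O)[C:5]#[N+:7][N-:3]C.N#C[C:2](C#N)=[CH2:8]>>CC(=O)[C:5]1=[N:7][N:3](C)[CH2:8][C:2]1(C#N)C#N`.

Now look at who carries what. In `CC(=O)[C:5]#[N+:7][N-:3]C` the carbon C5 bears an acetyl group and is drawn with a triple bond to N7, which has a formal positive charge. N7 is joined to N3, which has a formal negative charge and a methyl group. In `N#C[C:2](C#N)=[CH2:8]` the carbon C2 bears two cyano groups and is drawn with a double bond to C8, a plain methylene end. In the drawing of `CC(=O)[C:5]1=[N:7][N:3](C)[CH2:8][C:2]1(C#N)C#N`, N3 is bonded to C8 and C5 to C2, so a ring closes. That ring has five members as drawn: each atom of one partner's pair sits beside an end of the three-atom chain of the other partner. On the way C5-N7 drops to a double bond, and C2-C8 drops to a single bond.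

The drawings leave several things open. Where do the atoms of the two new bonds stand near the start of the stretch in which the bonds change? Where on that stretch does the transition state lie? How high is the barrier? And where does each new bond reach the midpoint of its change?

To follow this we need two conventions. For the energies: energies are given in electronic energy at B3LYP-D3(BJ)/def2-SVP in the gas phase, unless something else is named, and a barrier is counted from the complex of the two partners. For the bonds: the bond orders are of Wiberg's kind, in the IAO basis.

Start at the reactant end and watch the two gaps that have to close, the one from C5 to C2 and the one from N3 to C8. In the calculation, at 3% of the stretch of the path in which the bonds change the electronic energy at B3LYP-D3(BJ)/def2-SVP in the gas phase is 1.4 kcal/mol above the complex of the two partners, with C5-C2 at 2.94 Å (bond order 0.03), N3-C8 at 2.45 Å (0.13).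

Next comes the top of the hill. On its position, the transition state comes at 37% of the stretch of the path in which the bonds change. Judged by how far the bond changes have come, the transition state is early. The path itself shows a barrier in electronic energy above the complex of the two partners at B3LYP-D3(BJ)/def2-SVP in the gas phase that comes to 4.2 kcal/mol. A second level of theory on the same geometries yields a barrier in electronic energy above the complex of the two partners at ωB97M-V/def2-TZVP//B3LYP-D3(BJ)/def2-SVP in the gas phase that comes to 5.9 kcal/mol.

Is there any resting place on the way, or does the ring close in one go? Here the path has a single stage.

Now ask of each new bond where it passes the midpoint of its change. For the carbon-nitrogen contact, N3-C8 is half changed at 46% of the stretch of the path in which the bonds change. For the carbon-carbon contact, C5-C2 is half changed at 67% of that stretch.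

Finally, look again at the same two gaps at a point beyond the transition state, and read the energy there too: at 50% of the stretch of the path in which the bonds change the electronic energy at B3LYP-D3(BJ)/def2-SVP in the gas phase is 1.9 kcal/mol above the complex of the two partners, with C5-C2 at 2.46 Å (bond order 0.26), N3-C8 at 1.86 Å (0.59).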